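How high is the barrier when this small ring with an isocyanate group opens and recloses, and how far does that barrier depend on the kind of calculation?

Start with the drawing, `CN1C[NH:4][C:5]1(C)[N:9]=[C:8]=O>>CN1C[NH:4][C:8](=O)[N:9]=[C:5]1C`. C5 is a ring carbon bearing a methyl group and, through N9, the isocyanate group; its ring neighbours are N4, which carries a hydrogen, and a nitrogen bearing a methyl group. A carbon-nitrogen bond forms, a carbon-nitrogen bond breaks, a carbon-nitrogen single bond becomes a double bond and a carbon-nitrogen double bond becomes a single bond: this step and the other members of its class, steps that start from one molecule, taken from a public data set and computed anew, share this pattern of bonds. Of a structure only the changing bonds, and which of them have an atom in common, decide on membership; 10 non-hydrogen atoms is the largest member's size.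

The ring of the reactant has four atoms: C5, N4, a methylene carbon between the two nitrogens, and the methylated nitrogen. Along the isocyanate group, N9 is double-bonded to C8, and C8 is double-bonded to oxygen. The path from N4 to C8 runs through C5 and N9. In the same step, N4-C8 forms and N4-C5 breaks, C8-N9 drops to a single bond and C5-N9 rises to a double bond. At the saddle point the reacting atoms form a ring of four atoms. The product is a six-membered ring in which N4 now bears C8 in place of C5, C8 is a carbonyl carbon between N4 and N9, and C5 carries a double bond to N9 beside its methyl group.

Electronic energies in the gas phase, barriers from the minimum at the reactant end of the path; both levels on geometries from B3LYP-D3(BJ)/def2-SVP. At B3LYP/def2-SVP this step's barrier is 35.8 kcal/mol, at B3LYP-D3(BJ)/def2-SVP 35.2 kcal/mol: a move by -0.6 kcal/mol. For that change the class's median is -0.7 kcal/mol over 116 steps computed alike; eight of ten lie between -2.3 kcal/mol and 0.0 kcal/mol; this step lies inside that span. Here the allowance outweighs the class's median move, -0.7 kcal/mol; take the barrier at B3LYP/def2-SVP of a next step computed alike and add the median of its class; the barrier at B3LYP-D3(BJ)/def2-SVP should lie within 1.6 kcal/mol of that: the sum lay that near in eight of ten or more of the steps counted. Taken as it is, this step's barrier at B3LYP/def2-SVP misses the one at B3LYP-D3(BJ)/def2-SVP by 0.6 kcal/mol; the sum with the median, 35.1 kcal/mol, is 0.1 kcal/mol off, within the allowance. This step belongs to the 116 steps counted.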